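`CO[B:9](OC)[CH2:7][C:4]#[CH:3].c1coc(C[CH:1]=[O:6])n1`

Two methoxy groups sit on the boron atom B9 of `CO[B:9](OC)[CH2:7][C:4]#[CH:3]`, and the third substituent on B9 is the methylene carbon C7. C7 is joined to the alkyne carbon C4, and the other alkyne carbon, C3, carries one hydrogen. In `c1coc(C[CH:1]=[O:6])n1` the aldehyde carbon C1 carries one hydrogen, the doubly bonded oxygen O6 and a methylene group that links it to an oxazole ring. That ring has five atoms, among them one oxygen and one nitrogen, and the side chain stands on the ring carbon between these two. The product side holds one molecule, `CO[B:9](OC)[O:6][C@H:1](Cc1ncco1)[CH:3]=[C:4]=[CH2:7]`. The step drawn here, read from left to right, is a propargylboration of an aldehyde, in which the far end of the triple bond takes the carbonyl carbon over a ring of six.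

Two bonds form and one breaks. C3-C1 is a new carbon-carbon bond, which joins the hydrogen-bearing end of the triple bond to the former carbonyl carbon. B9-O6 is a new boron-oxygen bond, and C7-B9 breaks, so boron passes from carbon to oxygen. O6-C1 drops to a single bond, and C4-C7 rises to a double bond. C3-C4, a triple bond in the reactant, is a double bond in the product, which makes C3, C4 and C7 an allene chain. C7 is its terminal methylene carbon. C1 now carries four different substituents: hydrogen, O6, C3 and the methylene group toward the oxazole ring. The product is drawn with one configuration at this centre. In the product B9 carries three oxygens, O6 and those of the two methoxy groups.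

Only the level of the energy changes: the geometries are those of B3LYP-D3(BJ)/def2-SVP; electronic energies in the gas phase are used throughout; by reaction energy is meant the difference between the separate, relaxed molecules of the two sides. The reaction energy of this step is -49.4 kcal/mol at M06-2X/def2-TZVP, -47.7 kcal/mol at ωB97M-V/def2-TZVP: a shift of +1.7 kcal/mol. For this class (34 counted steps), the median shift is +1.7 kcal/mol and eight of ten fall between +1.4 kcal/mol and +2.3 kcal/mol; among those counted, this step lies inside that span. With a further step of this class in hand, the estimate of the reaction energy at ωB97M-V/def2-TZVP is the value at M06-2X/def2-TZVP plus 1.7 kcal/mol, give or take 0.6 kcal/mol, that span's farthest reach from its median; such a margin covers the move from one level to the other and says nothing of the error left at the second. On this step -49.4 kcal/mol plus 1.7 kcal/mol gives -47.7 kcal/mol, which is the value computed at ωB97M-V/def2-TZVP to the tenth.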